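Notes on this step, starting from the drawing: `[CH2:7]=[N+:5]=[N-:1].C[C:3](C(=O)C(F)(F)F)=[CH2:4]>>C[C@:3]1(C(=O)C(F)(F)F)[N:1]=[N:5][CH2:7][CH2:4]1`.

On the left, C7 is a plain methylene end bonded to N5, and N5 carries the formal plus charge, with the formal minus charge on the terminal N1. In the alkene partner, C4 is a methylene end as well, with no further group on it. C3 carries both substituents: a methyl group and a carbonyl group, whose carbon bears a trifluoromethyl group. The step drawn here, read from left to right, is a 1,3-dipolar cycloaddition of a diazo compound to an alkene. Two bonds form, C7-C4 and N1-C3. C7-N5 drops to a single bond, and C4-C3 drops to a single bond. The drawn product is a ring of five atoms, C3, N1, N5, C7 and C4, with a double bond between N1 and N5, and C3 keeps its methyl and carbonyl groups.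

At the saddle point the reacting atoms form a ring of five atoms. The non-reacting carbonyl group on C3 is s-trans there, its oxygen on the side of its bond to C3 away from the double bond C4-C3. The saddle point and the minima on both sides were optimised at B3LYP-D3(BJ)/def2-SVP, and each other level in these notes is a single point on those geometries.

What I want to pin down: how high is the barrier, and how far does the number differ from level to level? Convention for these notes: here the level is B3LYP-D3(BJ)/def2-SVP in the gas phase, energies are told in electronic energy and a barrier is measured from the separated molecules, save where something else is named.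

The geometry's own level has a 3.5 kcal/mol barrier above the separated molecules, in electronic energy at B3LYP-D3(BJ)/def2-SVP in the gas phase. Keeping the same functional and changing the basis set, the calculation has a 2.1 kcal/mol barrier above the separated molecules, in electronic energy at B3LYP-D3(BJ)/6-31G(d)//B3LYP-D3(BJ)/def2-SVP in the gas phase. A third basis set on that functional yields a 6.4 kcal/mol barrier above the separated molecules, in electronic energy at B3LYP-D3(BJ)/def2-TZVP//B3LYP-D3(BJ)/def2-SVP in the gas phase. Now another functional on that last basis set: this one gives a 5.0 kcal/mol barrier above the separated molecules, in electronic energy at PBE0-D3(BJ)/def2-TZVP//B3LYP-D3(BJ)/def2-SVP in the gas phase. Next in line comes an 8.5 kcal/mol barrier above the separated molecules, in electronic energy at M06-2X/def2-TZVP//B3LYP-D3(BJ)/def2-SVP in the gas phase. The remaining level has an 8.2 kcal/mol barrier above the separated molecules, in electronic energy at ωB97M-V/def2-TZVP//B3LYP-D3(BJ)/def2-SVP in the gas phase.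

Now the energy of the whole step, product against reactants, in the same order of levels. I start from a -29.7 kcal/mol reaction energy between the separate, relaxed molecules of the two sides, in electronic energy at B3LYP-D3(BJ)/def2-SVP in the gas phase. The other two basis sets give a -33.8 kcal/mol reaction energy between the separate, relaxed molecules of the two sides, in electronic energy at B3LYP-D3(BJ)/6-31G(d)//B3LYP-D3(BJ)/def2-SVP in the gas phase and a -24.5 kcal/mol reaction energy between the separate, relaxed molecules of the two sides, in electronic energy at B3LYP-D3(BJ)/def2-TZVP//B3LYP-D3(BJ)/def2-SVP in the gas phase. The remaining functionals give a -34.4 kcal/mol reaction energy between the separate, relaxed molecules of the two sides, in electronic energy at PBE0-D3(BJ)/def2-TZVP//B3LYP-D3(BJ)/def2-SVP in the gas phase, then a -31.1 kcal/mol reaction energy between the separate, relaxed molecules of the two sides, in electronic energy at M06-2X/def2-TZVP//B3LYP-D3(BJ)/def2-SVP in the gas phase. Last on the list stands a -34.9 kcal/mol reaction energy between the separate, relaxed molecules of the two sides, in electronic energy at ωB97M-V/def2-TZVP//B3LYP-D3(BJ)/def2-SVP in the gas phase.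

Back to the barrier, each level set against the geometry's own, basis sets and then functionals. For the step as drawn, going from B3LYP-D3(BJ)/def2-SVP to B3LYP-D3(BJ)/6-31G(d)//B3LYP-D3(BJ)/def2-SVP, in electronic energy in the gas phase, lowers the barrier, counted from the separated molecules, by 1.4 kcal/mol. With the third basis set, going from B3LYP-D3(BJ)/def2-SVP to B3LYP-D3(BJ)/def2-TZVP//B3LYP-D3(BJ)/def2-SVP, in electronic energy in the gas phase, raises the barrier, counted from the separated molecules, by 2.9 kcal/mol. On to the functionals: going from B3LYP-D3(BJ)/def2-SVP to PBE0-D3(BJ)/def2-TZVP//B3LYP-D3(BJ)/def2-SVP, in electronic energy in the gas phase, raises the barrier, counted from the separated molecules, by 1.5 kcal/mol. Then, going from B3LYP-D3(BJ)/def2-SVP to M06-2X/def2-TZVP//B3LYP-D3(BJ)/def2-SVP, in electronic energy in the gas phase, raises the barrier, counted from the separated molecules, by 5.0 kcal/mol. And for the remaining level, going from B3LYP-D3(BJ)/def2-SVP to ωB97M-V/def2-TZVP//B3LYP-D3(BJ)/def2-SVP, in electronic energy in the gas phase, raises the barrier, counted from the separated molecules, by 4.7 kcal/mol.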